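At the reactant end of the path two separate molecules lie side by side. The one is `C/[N+:9]([CH2-:8])=[CH:3]\C#N`, in which a positively charged nitrogen N9 carries a methyl group, a negatively charged methylene carbon C8 and, through a drawn double bond, the carbon C3 that bears the cyano group. The other is `CN(C)[CH:1]=[CH2:7]`, an alkene whose carbon C1 bears the dimethylamino group and whose carbon C7 is an unsubstituted methylene end. The product is `CN(C)[C@@H:1]1[C@@H:3](C#N)[N:9](C)[CH2:8][CH2:7]1`, a saturated five-membered ring made of one nitrogen and four carbons. A reading of the drawn structures gives the bonds that must change. C3-C1 forms and C8-C7 forms, so that the three-atom unit of the one molecule is joined at both of its ends to the two alkene carbons of the other. C1-C7 and C3-N9 each drop to a single bond. The formal charges on N9 and C8 are gone in the product, and the cyano group and the dimethylamino group end on neighbouring ring carbons. The calculated transition state has the exo shape.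

Three questions are open. Where along the path does the transition state lie? How high is the barrier? How do the two new bonds stand at given points of the path?

A convention is needed for any statement on how far a bond has come: the bond orders are of Wiberg's kind, in the IAO basis. The energies need one as well: what follows is electronic energy at B3LYP-D3(BJ)/def2-SVP in the gas phase wherever nothing else is named, with each barrier counted from the complex of the two partners.

The point to inspect on the climb is one where both carbon-carbon contacts can be read together with the energy. In the calculation, 26% into the stretch of the path in which the bonds change, the electronic energy at B3LYP-D3(BJ)/def2-SVP in the gas phase stands at 7.0 kcal/mol above the complex of the two partners; C3-C1 is 2.77 Å long (bond order 0.12), C8-C7 is 2.38 Å long (0.23).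

The next matter is the position of the summit. As for its place, the transition state lies at 35% of the stretch of the path in which the bonds change. By the same measure, judged by how far the bond changes have come, the transition state is early. The saddle point stands for a 7.8 kcal/mol barrier in electronic energy above the complex of the two partners at B3LYP-D3(BJ)/def2-SVP in the gas phase. A single-point energy on the same geometry yields a 10.3 kcal/mol barrier in electronic energy above the complex of the two partners at ωB97M-V/def2-TZVP//B3LYP-D3(BJ)/def2-SVP in the gas phase.

How does each new bond progress on its own scale? For the bond at the cyano-bearing carbon, C3-C1 reaches half of its change at 63% of the stretch of the path in which the bonds change. For the bond at the methylene carbon, C8-C7 reaches half of its change at 42% of that stretch. Does an intermediate interrupt the course? According to the computed profile, the path has a single stage.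

What remains is the far side of the summit, where the two contacts and the energy are to be read once again. There, 76% into the stretch of the path in which the bonds change, the electronic energy at B3LYP-D3(BJ)/def2-SVP in the gas phase stands at 14.2 kcal/mol below the complex of the two partners; C3-C1 is 2.19 Å long (bond order 0.57), C8-C7 is 1.59 Å long (0.94).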